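`O=[C:1]=[CH:7]Cl.Clc1ccccc1[CH:9]=[O:2]>>O=[C:1]1[C@H:7](Cl)[C@@H:9](c2ccccc2Cl)[O:2]1` and `O=[C:1]=[CH:7]F.Clc1ccccc1[CH:9]=[O:2]>>O=[C:1]1[C@@H:7](F)[C@H:9](c2ccccc2Cl)[O:2]1`.

As drawn, from left to right, either reaction is a [2+2] cycloaddition of a ketene with a carbonyl compound to a beta-lactone.

In both the chloro member and the fluoro member, what stays the same is the aldehyde: a benzene ring with an aldehyde group, in which C9 is double-bonded to O2, and a chlorine on the neighbouring ring carbon. That ring chlorine takes no part in the bond changes. The other molecule in each reaction is a ketene, a two-carbon unit in which C1 carries a double bond to an unlabelled oxygen and a second double bond to C7. C7 carries one hydrogen and one halogen. In both reactions two new bonds form, C7-C9 and C1-O2, and no bond breaks outright. C7-C1 drops to a single bond, and C9-O2 drops to a single bond. The one change between the reactions is that halogen: chlorine on C7 in the chloro member, fluorine on C7 in the fluoro member. C7 gains a bond in the reaction, so the varied group sits directly on a reacting atom. Each product is a beta-lactone, a four-membered ring of C1, C7, C9 and O2. C1 keeps its outer oxygen as the ring carbonyl, C7 holds the halogen, and C9 holds the chlorophenyl ring.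

Gaps of 1.0 kcal/mol or less are left uncalled; the energies at both levels rest on the geometries optimised at B3LYP-D3(BJ)/def2-SVP; every barrier below is an electronic energy in the gas phase; a barrier means, for both members, the height above the separated molecules.

The barriers at B3LYP-D3(BJ)/def2-SVP are 8.5 kcal/mol for the chloro member and 4.6 kcal/mol for the fluoro member: the fluoro member has the lower barrier, by 3.9 kcal/mol.

At ωB97M-V/def2-TZVP one finds a barrier of 15.1 kcal/mol for the chloro member and of 10.0 kcal/mol for the fluoro member; between the two lies a gap of 5.1 kcal/mol, the fluoro member being the lower.

From B3LYP-D3(BJ)/def2-SVP to ωB97M-V/def2-TZVP the chloro member's barrier moves by +6.6 kcal/mol and the fluoro member's by +5.4 kcal/mol: the gap (the fluoro member's barrier less the chloro member's) goes from -3.9 kcal/mol to -5.1 kcal/mol and so moves by 1.2 kcal/mol.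

Taking the counted pairs of the class together, 461 pairs of 357 reactions, 4.7 kcal/mol is the median size of a barrier's move and 0.7 kcal/mol that of a gap's; eight of ten gaps move by 1.5 kcal/mol or less; the order that is called at B3LYP-D3(BJ)/def2-SVP, in 338 pairs, stands at ωB97M-V/def2-TZVP in 306, is turned round in 4 and is too close to call in 28; this pair is one of those counted.

As for a further pair of this class, carry the gap over from B3LYP-D3(BJ)/def2-SVP to ωB97M-V/def2-TZVP unchanged and allow 1.5 kcal/mol, which covers eight cases of ten; a barrier by itself moves by 4.7 kcal/mol in the median, at least twice as far as a gap (0.7 kcal/mol); these numbers are on the change of level alone, not on how true either level is.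

For this pair the gap's move is 1.2 kcal/mol: within the 1.5 kcal/mol that covers eight cases of ten; the order of the two holds, with the fluoro member the lower at B3LYP-D3(BJ)/def2-SVP as at ωB97M-V/def2-TZVP.

How often such an estimate holds was counted on some computed cases of the class; for further cases it may hold less often.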